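What barrier do I get for joining these two molecules at each level of theory, and what separates the numbers?

Let us start with the drawn structures. In `ClC=[C:1]=[O:3]`, C1 is the central carbon, double-bonded to O3 and to a carbon that carries a chlorine and a hydrogen. In `CC[C:2](C)=[C:8]=O`, C2 carries a methyl group and an ethyl group and is double-bonded to C8, which in turn is double-bonded to its own oxygen. Now look at `CC[C@:2]1(C)/[C:1](=C/Cl)[O:3][C:8]1=O`. C2 is joined to C1 and C8 is joined to O3, so a four-membered ring of C2, C1, O3 and C8 closes. The chlorine-bearing carbon stays outside that ring, double-bonded to C1, and C8 keeps its carbonyl oxygen. The new bonds are C2-C1 and C8-O3, while C2-C8 drops to a single bond and C1-O3 drops to a single bond.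

As drawn, from left to right, this step is a [2+2] cycloaddition of two ketenes to a 4-alkylidene beta-lactone (the diketene type).

The saddle point and the minima on both sides were optimised at B3LYP-D3(BJ)/def2-SVP in gas phase. Every other level here is a single point on those geometries. How high is the barrier at the level of the geometries, and what is the reaction energy? What does each of the other levels give for the same two quantities?

Energies are given in electronic energy at B3LYP-D3(BJ)/def2-SVP in the gas phase, unless something else is named, and a barrier is counted from the separated molecules. The calculation finds a barrier in electronic energy above the separated molecules at B3LYP-D3(BJ)/def2-SVP in the gas phase that comes to 8.4 kcal/mol. Beside it stands a reaction energy in electronic energy between the separate, relaxed molecules of the two sides at B3LYP-D3(BJ)/def2-SVP in the gas phase that comes to -38.2 kcal/mol.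

Now we go through the remaining levels one at a time. On those geometries, the next level yields a barrier in electronic energy above the separated molecules at B3LYP-D3(BJ)/6-31G(d)//B3LYP-D3(BJ)/def2-SVP in the gas phase that comes to 6.4 kcal/mol. The reaction side of that level has a reaction energy in electronic energy between the separate, relaxed molecules of the two sides at B3LYP-D3(BJ)/6-31G(d)//B3LYP-D3(BJ)/def2-SVP in the gas phase that comes to -39.7 kcal/mol. In electronic energy in the gas phase, the change from B3LYP-D3(BJ)/def2-SVP to B3LYP-D3(BJ)/6-31G(d)//B3LYP-D3(BJ)/def2-SVP lowers the barrier, counted from the separated molecules, by 2.0 kcal/mol.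

What comes next? On the same geometries, the following level yields a barrier in electronic energy above the separated molecules at B3LYP-D3(BJ)/def2-TZVP//B3LYP-D3(BJ)/def2-SVP in the gas phase that comes to 10.2 kcal/mol. For the reaction, the calculation has a reaction energy in electronic energy between the separate, relaxed molecules of the two sides at B3LYP-D3(BJ)/def2-TZVP//B3LYP-D3(BJ)/def2-SVP in the gas phase that comes to -32.1 kcal/mol. In electronic energy in the gas phase, the change from B3LYP-D3(BJ)/def2-SVP to B3LYP-D3(BJ)/def2-TZVP//B3LYP-D3(BJ)/def2-SVP raises the barrier, counted from the separated molecules, by 1.9 kcal/mol.

One level remains, and it differs from the level of the geometries in both functional and basis set. On those geometries, it yields a barrier in electronic energy above the separated molecules at ωB97X-D/6-311+G(d,p)//B3LYP-D3(BJ)/def2-SVP in the gas phase that comes to 8.7 kcal/mol. For the reaction, it has a reaction energy in electronic energy between the separate, relaxed molecules of the two sides at ωB97X-D/6-311+G(d,p)//B3LYP-D3(BJ)/def2-SVP in the gas phase that comes to -38.9 kcal/mol. In electronic energy in the gas phase, the change from B3LYP-D3(BJ)/def2-SVP to ωB97X-D/6-311+G(d,p)//B3LYP-D3(BJ)/def2-SVP moves the barrier, counted from the separated molecules, by 0.3 kcal/mol, which counts as about the same.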